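A: Start with the groups in `COc1ccc(/[CH:7]=[CH:4]/[CH2:5][O:2][C:8](C)=[NH:9])cc1>>COc1ccc([C@@H:7]([CH:4]=[CH2:5])[NH:9][C:8](C)=[O:2])cc1`. C7 carries the para-methoxyphenyl ring and is joined by a double bond to C4. C5 is a methylene group joined to O2, and C8 bears a methyl group and a double bond to N9, which holds one hydrogen.

B: Which bonds must change?

A: N9-C7 forms and O2-C5 breaks. C8-O2 rises to a double bond and N9-C8 drops to a single bond. C5-C4 rises to a double bond and C4-C7 drops to a single bond.

B: What class of step is that?

A: As drawn, from left to right, this step is a [3,3]-sigmatropic rearrangement of an allylic imidate to an amide (the Overman type). At the saddle point the six reacting atoms form a chair ring.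

B: What would one expect from the structures alone?

A: The forecaster reasoned that trading the imidate for the amide should make the step run downhill. The forecaster argued that the lost conjugation between alkene and ring should take back part of that gain.

B: And for the barrier?

A: The forecaster judged the imidate a reluctant partner. The forecaster pictured some positive charge on the allyl fragment at the saddle point. It reasoned that the methoxyphenyl ring on C7 should stabilise that charge and trim the barrier.

B: How high is the climb?

A: Unless something else is named, an energy here is an electronic energy at ωB97M-V/def2-TZVP on geometries from B3LYP-D3(BJ)/def2-SVP in the gas phase and a barrier is counted from the reactant at its lowest located minimum. The calculation finds a 40.9 kcal/mol barrier above the reactant at its lowest located minimum, in electronic energy at ωB97M-V/def2-TZVP//B3LYP-D3(BJ)/def2-SVP in the gas phase.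

B: And the forecast?

A: The blind forecast of 27.0 kcal/mol for the barrier in electronic energy above the reactant at its lowest located minimum at ωB97M-V/def2-TZVP//B3LYP-D3(BJ)/def2-SVP in the gas phase proved 13.9 kcal/mol too low.

B: That is one way to quote this saddle point. What stands beside it?

A: With zero-point energy included, the climb comes out as a 38.9 kcal/mol barrier above the reactant at its lowest located minimum, in electronic energy with zero-point energy at ωB97M-V/def2-TZVP//B3LYP-D3(BJ)/def2-SVP in the gas phase.

B: Enthalpy?

A: The enthalpy of activation is the heat taken up at constant pressure on going from the reactant to the saddle point. Its value here is a 38.7 kcal/mol barrier above the reactant at its lowest located minimum, in enthalpy at ωB97M-V/def2-TZVP//B3LYP-D3(BJ)/def2-SVP in the gas phase.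

B: What comes next?

A: The harmonic treatment gives a 39.9 kcal/mol barrier above the reactant at its lowest located minimum, in free energy (harmonic, 1 atm) at ωB97M-V/def2-TZVP//B3LYP-D3(BJ)/def2-SVP in the gas phase.

B: And the low modes?

A: Their treatment gives a 39.5 kcal/mol barrier above the reactant at its lowest located minimum, in free energy (low modes after Grimme, 1 atm) at ωB97M-V/def2-TZVP//B3LYP-D3(BJ)/def2-SVP in the gas phase.

B: The standard state?

A: On the molar standard state, the harmonic treatment stands at a 39.9 kcal/mol barrier above the reactant at its lowest located minimum, in free energy (harmonic, 1 M) at ωB97M-V/def2-TZVP//B3LYP-D3(BJ)/def2-SVP in the gas phase. The low-mode treatment stands at a 39.5 kcal/mol barrier above the reactant at its lowest located minimum, in free energy (low modes after Grimme, 1 M) at ωB97M-V/def2-TZVP//B3LYP-D3(BJ)/def2-SVP in the gas phase.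

B: Where does the step lead?

A: The path ends with a reaction energy that comes to -12.0 kcal/mol between the minima at the two ends of the path, in electronic energy at ωB97M-V/def2-TZVP//B3LYP-D3(BJ)/def2-SVP in the gas phase. A second figure is a reaction energy that comes to -11.8 kcal/mol between the minima at the two ends of the path, in electronic energy at B3LYP-D3(BJ)/def2-SVP in the gas phase. A third is a reaction energy that comes to -14.0 kcal/mol between the reactant and the product, each at its lowest located minimum, in electronic energy at ωB97M-V/def2-TZVP//B3LYP-D3(BJ)/def2-SVP in the gas phase. The blind forecast of -16.0 kcal/mol for the reaction energy in electronic energy between the reactant and the product, each at its lowest located minimum at ωB97M-V/def2-TZVP//B3LYP-D3(BJ)/def2-SVP in the gas phase proved 2.0 kcal/mol too low, which counts as a hit.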